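The bonds that have to be made and broken can be read off the labelled reaction `CCOc1ccccc1-[c:5]1[n:8][n:1][n:4](C)[n:6]1>>CCOc1ccccc1[C:5]#[N+:6][N-:4]C.[N:8]#[N:1]`. As drawn, from left to right, this step is a loss of dinitrogen from a 2,5-disubstituted tetrazole to a nitrile imine. The reactant `CCOc1ccccc1-[c:5]1[n:8][n:1][n:4](C)[n:6]1` is built around a five-membered ring of one carbon and four nitrogen atoms, running C5, N8, N1, N4, N6 and back to C5. C5 is the one ring carbon; outside the ring it bears a phenyl ring, and that phenyl ring carries an ethoxy group on the carbon next to the one joined to C5. N4 bears a methyl group, while N8, N1 and N6 bear no substituent. Two ring bonds break: C5-N8 and N4-N1. These two bonds flank the pair N8 and N1, so that pair leaves the ring as one unit. No bond forms between atoms that were unbonded in the reactant: every pair of atoms joined in the products is already joined in the reactant. The other two bonds that change are C5-N6 and N1-N8, and each is a triple bond in a product. No bond of the ethoxy group, the phenyl ring or the methyl group changes. In the open chain of the product `CCOc1ccccc1[C:5]#[N+:6][N-:4]C`, C5 is triply bonded to N6 and bears the aryl group; N6 carries a formal positive charge, and N4, joined to N6 and to the methyl group, carries a formal negative charge. The second product, `[N:8]#[N:1]`, is dinitrogen, made up of N8 and N1. Both barriers are electronic energies in the gas phase, counted from the reactant at its lowest located minimum, on geometries from B3LYP-D3(BJ)/def2-SVP. The barrier of this step: 49.2 kcal/mol at M06-2X/def2-TZVP; 50.3 kcal/mol at ωB97M-V/def2-TZVP; the move, +1.1 kcal/mol. The class's own record, 125 steps computed alike: a median move of +1.2 kcal/mol, eight of ten from +0.7 kcal/mol to +1.9 kcal/mol: this step lies inside that span. For a next step of this class computed alike: add the class's median to the barrier at M06-2X/def2-TZVP and allow for 0.7 kcal/mol: so near the sum came to the barrier at ωB97M-V/def2-TZVP in eight of ten or more of these steps. Held against this step: the sum, 50.4 kcal/mol, lies 0.1 kcal/mol from the barrier at ωB97M-V/def2-TZVP, 50.3 kcal/mol: inside the allowance.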